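Start with what the forecaster could see, and what it could not. It had the structures, the list of bonds that change, the level, the medium and the question asked. It had no number from the calculation: no energy, no distance, no bond order. Put yourself in the same seat and look at the step as drawn: `CC(C)C[C:5]1=[CH:8][C@@H:4](C)[S:7](=O)(=O)[CH2:2]1>>CC(C)C[C:5](/[CH:8]=[CH:4]/C)=[CH2:2].O=[S:7]=O`.

The step drawn here, read from left to right, is a cheletropic loss of sulfur dioxide from a 3-sulfolene to a diene.

What can you read off the drawing? The ring of the starting molecule has five members. Going round it, you meet C5, C8, C4, S7 and C2. S7 carries two oxygens, and C5 and C8 share the double bond of the ring. C5 also bears an isobutyl group, C4 bears a methyl group, and C2 is a plain methylene carbon between C5 and S7. Which bonds have to go? C4-S7 and C2-S7 break, and S7 leaves with its two oxygens as sulfur dioxide. C5-C2 rises to a double bond, C4-C8 rises to a double bond, and C8-C5 drops to a single bond. No hydrogen moves anywhere in the drawing.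

Now follow the forecaster. How high would it put the climb? The forecaster reasoned that the barrier would mainly be the price of stretching two strong carbon-sulfur bonds before the forming diene paid anything back. It thought that the methyl group on C4 would take a little off that price. Would the two bonds stretch equally? The forecaster reasoned that C4, with its methyl group, could carry partial positive or radical-like character better than the unsubstituted C2. It expected C4-S7 to be the longer of the two bonds at the saddle. And how far along would that saddle lie? The forecaster judged that both bonds would be well stretched by then and that the diene would still lack its full conjugation. It concluded that the transition state would be central.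

Turn now to the calculation, and begin with the convention for its energies: unless something else is named, an energy here is an enthalpy at M06-2X/def2-TZVP on geometries from B3LYP-D3(BJ)/def2-SVP in the gas phase, and a barrier is counted from the minimum at the reactant end of the path.

How high is the climb out of this ring? The calculation finds a barrier in enthalpy above the minimum at the reactant end of the path at M06-2X/def2-TZVP//B3LYP-D3(BJ)/def2-SVP in the gas phase that comes to 29.6 kcal/mol.

The blind forecast of 32.0 kcal/mol for the barrier in enthalpy above the minimum at the reactant end of the path at M06-2X/def2-TZVP//B3LYP-D3(BJ)/def2-SVP in the gas phase was 2.4 kcal/mol too high.

The other end of the path brings a reaction energy of 15.3 kcal/mol in enthalpy between the minima at the two ends of the path at M06-2X/def2-TZVP//B3LYP-D3(BJ)/def2-SVP in the gas phase.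

What kind of saddle separates the two ends? The optimised structure has a single imaginary frequency of 252i cm-1, and the path runs in one stage.

Take the carbon-sulfur bonds one at a time. At the methyl-bearing carbon, the path runs from C4-S7 at 1.86 Å at the reactant end of the path to C4-S7 at 2.47 Å at the transition state.

The forecast of 2.45 Å for C4-S7 was 0.02 Å too short, which counts as a hit.

On the other side of S7, the ring starts with C2-S7 at 1.83 Å at the reactant end of the path and then shows C2-S7 at 2.15 Å at the transition state.

The forecast of 2.28 Å for C2-S7 was 0.13 Å too long, which counts as a hit.

Now for bond orders and charges, with their own convention: bond orders are Wiberg bond orders in the IAO basis and charges are IAO charges, at B3LYP-D3(BJ)/def2-SVP.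

How far have the bonds come at the saddle? The two bonds to S7 show a bond order of 0.27 for C4-S7 at the transition state and a bond order of 0.45 for C2-S7. In the carbon chain, the optimised structure has a bond order of 1.41 for C4-C8, a bond order of 1.29 for C5-C2 and a bond order of 1.46 for C8-C5. What happens on the sulfur itself? S7 goes from a charge of 1.90 e on S7 at the reactant end of the path to a charge of 1.50 e on S7 at the transition state.

Now put the two breaking bonds on a common scale. C4-S7 stands at 64% of its change in bond order, and C2-S7 stands at 44% of its change in bond order. At the transition state, C4-S7 is further along than C2-S7. And the motion across the saddle? C4-S7 makes up 39% of the stretching of the two breaking bonds in the imaginary mode, and C2-S7 makes up 61% of the stretching of the two breaking bonds in the imaginary mode. On average the two breaking bonds stand at 54% of their change in bond order at the transition state, with a synchronicity of 0.81 at the transition state.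

The blind forecast that the transition state would be central holds: this is a central transition state.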